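What does this step build, and what sits on each reacting atom?

Read the groups off the drawing, `C=C/[CH:7]=[N+:6](\C)[CH2-:4].CO[C:8]#[C:2]C>>C=C[C@@H:7]1[N:6](C)[CH2:4][C:8](OC)=[C:2]1C`. As drawn, from left to right, this step is a 1,3-dipolar cycloaddition of an azomethine ylide to an alkyne.

Take the ylide, `C=C/[CH:7]=[N+:6](/[CH2-:4])C`, at its three labelled atoms. C7 bears a vinyl group and one hydrogen and is drawn double-bonded to N6. N6 carries a methyl group and the positive formal charge. C4 is a methylene end and carries the negative formal charge. The alkyne, `C[C:2]#[C:8]OC`, has two labelled atoms joined by the triple bond: C8 bears a methoxy group, and C2 bears a methyl group.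

On the right stands one neutral molecule, `C=C[C@H:7]1[C:2](C)=[C:8](OC)[CH2:4][N:6]1C`, whose ring holds five atoms: C7, N6, C4, C8 and C2. Both formal charges are gone on this side. The new bonds are C7-C2 and C4-C8, and no bond breaks as drawn. C7-N6 drops to a single bond. C2-C8 drops to a double bond inside the ring. C7 now has four different neighbours, namely N6, C2, the vinyl carbon and its hydrogen, and it is drawn with one defined configuration.

Electronic energies in the gas phase are used throughout; each reaction energy is taken between the separate, relaxed molecules of the two sides; both levels are run on one set of geometries, from B3LYP-D3(BJ)/def2-SVP. The reaction energy of this step is -83.7 kcal/mol at B3LYP-D3(BJ)/def2-SVP, -77.1 kcal/mol at B3LYP-D3(BJ)/def2-TZVP: a shift of +6.6 kcal/mol. Within the class, over 482 counted steps, shifts run from +5.8 kcal/mol to +8.2 kcal/mol in eight cases of ten, with a median of +7.2 kcal/mol; this step is among those counted and lies inside that span. With a further step of this class in hand, its reaction energy at B3LYP-D3(BJ)/def2-SVP plus 7.2 kcal/mol stands for the one at B3LYP-D3(BJ)/def2-TZVP, with a margin of 1.4 kcal/mol, that span's farthest reach from its median; such a margin covers the move from one level to the other and says nothing of the error left at the second. Applied to this step, the rule turns -83.7 kcal/mol into -76.5 kcal/mol (plus 7.2 kcal/mol); the calculation at B3LYP-D3(BJ)/def2-TZVP has -77.1 kcal/mol; the difference, 0.6 kcal/mol, is inside the margin. B3LYP-D3(BJ)/def2-TZVP puts this step's reaction energy too high: on the same geometries ωB97M-V/def2-TZVP gives -90.8 kcal/mol.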